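Notes to self, reading the drawing before anything else: the alkyne `C[C:7]#[C:6]c1cccc(Cl)c1` has a methyl group on C7 and a meta-chlorophenyl group on C6, and these two carbons are the reacting ones. Its partner `[N-:4]=[N+:9]=[O:2]` is nitrous oxide, a three-atom chain N4, N9, O2, with the negative formal charge on the end nitrogen N4 and the positive one on the central N9. The whole step with its labels: `[N-:4]=[N+:9]=[O:2].C[C:7]#[C:6]c1cccc(Cl)c1>>C[c:7]1[n:4][n:9][o:2][c:6]1-c1cccc(Cl)c1`. As drawn, from left to right, this step is a 1,3-dipolar cycloaddition of nitrous oxide to an alkyne. Two molecules stand on the left; on the right stands one, `C[c:7]1[n:4][n:9][o:2][c:6]1-c1cccc(Cl)c1`, with a five-membered ring made of C6, C7, N4, N9 and O2. Two bonds form: O2-C6 joins the oxygen end of the chain to the carbon with the aryl group, and N4-C7 joins the nitrogen end to the carbon with the methyl group. No bond breaks outright. C6-C7 is triple in the alkyne and double in a Kekulé drawing of the ring. In that same drawing, O2-N9 drops to a single bond. The product is drawn neutral, with no formal charge at N4 or N9. Energies, geometries and harmonic frequencies alike come from B3LYP-D3(BJ)/def2-SVP, gas phase; each reaction energy is the difference between the separate, relaxed molecules of the two sides: what the product side has, less what the reactant side has; the class is one in which two molecules become one. For this step the calculation gives a reaction energy of -43.6 kcal/mol in electronic energy and of -40.1 kcal/mol with zero-point energy: its correction is +3.5 kcal/mol. Every vibration keeps some energy even at absolute zero, its zero-point energy, and the correction is the change of that energy; one molecule made from two has more vibrations than the two had together. Class aside, over 30,156 computed steps in which two molecules become one, none larger than 28 non-hydrogen atoms, the median of the corrections is +4.5 kcal/mol and four in five fall between +3.4 kcal/mol and +5.6 kcal/mol; where no class is known, the rule by the count of molecules serves: add 4.5 kcal/mol to the electronic reaction energy and keep a margin of 1.1 kcal/mol. That count is mostly of cycloadditions, though, and a whole class of any kind can lie outside its margin. Within the class, over 119 counted steps, the correction has its median at +3.6 kcal/mol; +3.3 kcal/mol to +3.8 kcal/mol holds four of five; this step's own correction lies inside that range. For a further step of the class: add 3.6 kcal/mol to its electronic reaction energy to obtain the one with zero-point energy; margin 0.3 kcal/mol (how far that range reaches from its median: at least four in five of the counted steps stay within that margin); the margins told here describe the correction's spread, not the reaction energy's accuracy. For this step the count of molecules alone leads to -39.1 kcal/mol, the calculation to -40.1 kcal/mol: a gap of 1.0 kcal/mol, inside the count's margin of 1.1 kcal/mol. By the class's median, -43.6 kcal/mol plus 3.6 kcal/mol, the estimate for this step is -40.0 kcal/mol: a gap of 0.1 kcal/mol to the computed -40.1 kcal/mol, inside the class's margin of 0.3 kcal/mol; the nearer estimate is the class's.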